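A: Take the step as drawn: `O[C@@H]1C[C@H](n2c(=O)[nH]c(c(c2)[C:3]#[CH:6])=O)C[C@H]1CO.c1c(F)ccc(C[N:2]=[N+:1]=[N-:5])c1>>c1cc(F)ccc1C[n:2]1[n:1][n:5][c:3]([cH:6]1)-c1c(=O)[nH]c(n([C@@H]2C[C@@H](CO)[C@@H](C2)O)c1)=O`. C3 is the internal alkyne carbon. It carries the ring with the two carbonyl groups, and the ring carbon bonded to C3 has a carbonyl carbon on one side and a ring carbon with one hydrogen on the other. C6 is the terminal alkyne carbon and bears one hydrogen.

B: What stands between the two carbonyl carbons of that ring?

A: A ring nitrogen that bears one hydrogen. The other ring nitrogen carries the cyclopentane ring.

B: And the hydroxyl and hydroxymethyl groups?

A: They sit on the cyclopentane ring, several bonds from C3.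

B: The azide?

A: N2 carries the methylene group of the fluorobenzyl unit, N1 is the central nitrogen, and N5 is the terminal one with no substituent. The fluorine stands para to the methylene group on the benzene ring.

B: What has to change?

A: As drawn, the step is a cycloaddition of an azide to a terminal alkyne that gives the 1,4-triazole. Two bonds form, C6-N2 and C3-N5, and they close the triazole ring. C6-C3, N2-N1 and N1-N5 stay in the product as ring bonds, and nothing is drawn as breaking.

B: What does each atom of the new ring carry in the product?

A: C3 carries the ring with the two carbonyl groups, C6 its hydrogen, and N2 the methylene group. N1 and N5 carry no substituent.

B: Then the questions are open. Which of the two new bonds is shorter at the transition state? How long are they in the product? How high does the barrier lie, and where does the step end?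

A: On the distances, C6-N2 in the transition state, 2.12 Å, is shorter than C3-N5, 2.24 Å.

B: And those two bonds in the product?

A: The computation gives C6-N2 of length 1.35 Å at the product end and a C3-N5 distance of 1.36 Å in the path's last minimum.

B: How high does the barrier lie?

A: Values are gas-phase electronic energy, counted from the complex of the two partners. The source of the energies and structures is a neural network potential, OrbMol v2. The potential was built to copy ωB97M-V/def2-TZVPD. Geometries and energies both carry a correction from a small network trained on like steps at the potential's target DFT level. The computation shows a 27.8 kcal/mol barrier. The start is one located arrangement of the partners, in one conformer, which need not be the lowest.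

B: And the product side?

A: The computed figure there is a -70.2 kcal/mol reaction energy from the first minimum to the last.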